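A: Start with the drawn ether, `C[C@@H:6]([O:1][CH:2]=[CH2:5])[CH:8]=[CH2:4]`. O1 links a vinyl group, C2 and C5, to C6. C6 bears a methyl group and the second vinyl group, C8 and C4.
B: Which bonds must change to reach `C/[CH:6]=[CH:8]\[CH2:4][CH2:5][CH:2]=[O:1]`?
A: C5-C4 forms and O1-C6 breaks. C2-O1 rises to a double bond, and C6-C8 rises to a double bond. C5-C2 drops to a single bond, and C8-C4 drops to a single bond. The six reacting atoms form a ring at the transition state, a chair.
B: What would one expect for the height of the climb?
A: The forecaster reasoned that C6 takes on partial positive or radical-like character while its bond to oxygen loosens. It reasoned that the methyl group there should stabilise that character, so the barrier should lie somewhat below that of the unsubstituted parent ether.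
B: And the energy of the reaction?
A: The forecaster argued that the new carbonyl pi bond should be stronger than the alkene pi bond it replaces. It thought that the two single bonds exchanged should be about equal in strength. The internal product alkene was expected to add some further stabilisation, so a clearly exothermic step was expected.
B: Set the convention before any number.
A: Here what follows is electronic energy at ωB97M-V/def2-TZVP on geometries from B3LYP-D3(BJ)/def2-SVP in the gas phase wherever nothing else is named, with each barrier counted from the reactant at its lowest located minimum. The calculation gives a 33.1 kcal/mol barrier in electronic energy above the reactant at its lowest located minimum at ωB97M-V/def2-TZVP//B3LYP-D3(BJ)/def2-SVP in the gas phase.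
B: How did the guess stand?
A: On the barrier, the blind forecast of 27.0 kcal/mol for the barrier in electronic energy above the reactant at its lowest located minimum at ωB97M-V/def2-TZVP//B3LYP-D3(BJ)/def2-SVP in the gas phase came out 6.1 kcal/mol too low.
B: From which other starting point can one count?
A: From the end of the path itself the calculation gives a 30.9 kcal/mol barrier in electronic energy above the minimum at the reactant end of the path at ωB97M-V/def2-TZVP//B3LYP-D3(BJ)/def2-SVP in the gas phase.
B: What do other levels give?
A: According to the calculation, on this one geometry the barrier in electronic energy above the reactant at its lowest located minimum in the gas phase comes to 27.4 kcal/mol at B3LYP-D3(BJ)/def2-SVP, 34.0 kcal/mol at M06-2X/def2-TZVP, 33.1 kcal/mol at ωB97X-D/def2-TZVP and 33.1 kcal/mol at ωB97M-V/def2-TZVP.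
B: And the shifts against the geometry's own level?
A: By the calculation, going from B3LYP-D3(BJ)/def2-SVP to M06-2X/def2-TZVP//B3LYP-D3(BJ)/def2-SVP, in electronic energy in the gas phase, raises the barrier by 6.6 kcal/mol. Likewise, going from B3LYP-D3(BJ)/def2-SVP to ωB97X-D/def2-TZVP//B3LYP-D3(BJ)/def2-SVP, in electronic energy in the gas phase, raises the barrier by 5.7 kcal/mol.
B: What does a solvent model do?
A: In the calculation, going from the gas phase to a conductor-like polarizable continuum model of toluene at B3LYP-D3(BJ)/def2-SVP, in electronic energy, moves the barrier by 0.7 kcal/mol, which counts as about the same. For the other medium, going from the gas phase to a conductor-like polarizable continuum model of acetonitrile at B3LYP-D3(BJ)/def2-SVP, in electronic energy, lowers the barrier by 1.3 kcal/mol.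
B: That leaves the reaction energy.
A: The calculation gives a reaction energy of -16.1 kcal/mol in electronic energy between the separate, relaxed molecules of the two sides at ωB97M-V/def2-TZVP//B3LYP-D3(BJ)/def2-SVP in the gas phase. On the reaction energy, the blind forecast of -20.0 kcal/mol for the reaction energy in electronic energy between the separate, relaxed molecules of the two sides at ωB97M-V/def2-TZVP//B3LYP-D3(BJ)/def2-SVP in the gas phase came out 3.9 kcal/mol too low.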